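`CC(C)OC[C@@:6]1([Cl:1])[N:5]=[N:3]1`

Start with what hangs on the reacting carbon. C6 carries two groups outside its ring: the chlorine Cl1 and a methylene group. That methylene group is bonded to an ether oxygen, and the oxygen bears an isopropyl group, so the oxygen stands one carbon away from C6. C6 bears no hydrogen. The whole change as drawn: `CC(C)OC[C@@:6]1([Cl:1])[N:5]=[N:3]1>>CC(C)OC[C:6][Cl:1].[N:5]#[N:3]`.

As drawn, from left to right, this step is a loss of dinitrogen from a diazirine to a carbene.

The reactant is one neutral molecule, with no formal charge on any atom. Its ring is three-membered. The ring atoms are C6, N5 and N3: N5 and N3 are joined to each other by a double bond, and each nitrogen is bonded to C6 by a single bond. Neither nitrogen bears a substituent outside the ring. The isopropyl group, the ether oxygen and the methylene group stand outside the bonds that change, and every atom of that chain has the same neighbours on both sides of the arrow. Cl1 is drawn on C6 on both sides as well.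

Two bonds break in this step: C6-N5 and C6-N3. With both gone the ring is open, and one molecule has become two. N5 and N3 leave as dinitrogen, `N#N`, their link now drawn as a triple bond. C6 ends up in `CC(C)OC[C:6][Cl:1]` with two neighbours, Cl1 and the methylene carbon.

Both barriers are electronic energies in the gas phase, counted from the reactant at its lowest located minimum, on geometries from B3LYP-D3(BJ)/def2-SVP.

This step's barrier is 34.8 kcal/mol at B3LYP-D3(BJ)/def2-SVP and 29.5 kcal/mol at B3LYP-D3(BJ)/def2-TZVP: it moves by -5.3 kcal/mol.

The class's own record, 56 steps computed alike: a median move of -4.4 kcal/mol, eight of ten from -5.3 kcal/mol to -3.3 kcal/mol: this step lies at the lower edge of that span.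

In eight of ten or more of these steps the class's median, added to the barrier at B3LYP-D3(BJ)/def2-SVP, gave the barrier at B3LYP-D3(BJ)/def2-TZVP to within 1.1 kcal/mol: on a next step of the class computed alike allow for that much.

For this step too the sum came within the allowance: 30.4 kcal/mol, 0.9 kcal/mol from its barrier at B3LYP-D3(BJ)/def2-TZVP; with nothing added the two barriers lie 5.3 kcal/mol apart; this step is one of the 56 steps counted.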